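Here are the groups around the reacting atoms, as drawn: `C=C1CCC[C@H]2[C@](C)(Cc3c(OC(C)=O)ccc(OC[CH:9]=[CH2:4])[c:5]3)[C@@H](C)CC[C@]12C>>C=C1CCC[C@H]2[C@](C)(Cc3c(OC(C)=O)ccc4[c:5]3[CH2:4][CH:9]CO4)[C@@H](C)CC[C@]12C`. C5 is a carbon of the benzene ring and carries the radical. On one side it has the carbon bearing the allyl ether oxygen, and on the other the carbon bearing the methylene link to the two-ring skeleton. The acetate group sits on the benzene ring as well. C4 is the terminal alkene carbon of the allyl group, and C9 is its inner alkene carbon. One bond forms, C4-C5, and C4-C9 turns into a single bond. As drawn, the step is a six-membered ring closure by an aryl radical on an allyl group.

From the structures one would expect a very reactive radical in a localised orbital. The forecaster reasoned that a strong carbon-carbon bond would form at the cost of only a pi bond. The transition state should therefore be early. The short tether through oxygen should add a penalty because it would have to bring the alkene terminus along the axis of the radical orbital. The oxygen lone pair was thought to resist twisting of the allyl group. The substituent on the other side of C5 should add a small cost. The forecaster expected a barrier above that of a simple intermolecular aryl addition. It reasoned that the forming C4-C5 bond would stay long, though ring geometry should force slightly closer contact than in an unconstrained addition.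

The transition state in the calculation finds a C4-C5 separation of 2.32 Å at the saddle point, with C4-C9 at 1.35 Å in the transition structure. The guess of 2.29 Å for C4-C5 proved 0.03 Å too short. For scale, the calculation also has C4-C9 measuring 1.32 Å at the path's reactant end, then C4-C5 measuring 1.52 Å at the product end and C4-C9 measuring 1.49 Å in the path's last minimum.

Now the height of the step. Values are gas-phase electronic energy, measured from the reactant-side minimum. Behind energies and geometries stands a neural network potential, OrbMol v2. This step faces a 9.8 kcal/mol barrier. The blind forecast of 8.0 kcal/mol for the barrier was 1.8 kcal/mol too low. The step closes with a -32.0 kcal/mol reaction energy between the path's two minima. A single starting conformer underlies the barrier. The potential was fitted to ωB97M-V/def2-TZVPD.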